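Cyclopropyl member: `O=c1o[cH:2][cH:7][cH:5][cH:9]1.C1CC1[CH:3]=[CH2:4]>>O=C1O[C@@H:2]2[CH:7]=[CH:5][C@H:9]1[C@@H:3](C1CC1)[CH2:4]2`. Acetamido member: `O=c1o[cH:2][cH:7][cH:5][cH:9]1.CC(=O)N[CH:3]=[CH2:4]>>CC(=O)N[C@@H:3]1[C@H:9]2C(=O)O[C@H:2]([CH:7]=[CH:5]2)[CH2:4]1`. The two reactions shown share their class: either one, taken from left to right as drawn, is a Diels-Alder reaction of a 2-pyrone with an alkene.

The single change between the two structures is the group on C3: the cyclopropyl member carries a cyclopropyl group there, and the acetamido member an acetamido group, joined to C3 through its nitrogen. On the left-hand side of each reaction stand two molecules, the pyrone and an alkene. The alkene carbons are C3, which bears the group, and C4, a methylene end. In the pyrone ring, C2 is bonded to the ring oxygen, the chain runs on through C7 and C5, and C9 is bonded to the carbonyl carbon. On the right-hand side of each reaction stands one molecule, a bridged bicyclic lactone. In both reactions C9-C3 forms and C2-C4 forms. C3-C4, C9-C5 and C7-C2 each drop to a single bond, and C5-C7 rises to a double bond. The changed group stands on C3 on both sides: on an alkene carbon on the left, and on the right on a saturated carbon bonded to C9 and C4. It therefore stands directly on an atom whose bonds change, and next to C4.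

The four reaction energies are computed at B3LYP-D3(BJ)/def2-SVP for the gas phase; reaction energies are ranked with their signs, the more negative being the lower, and not ranked at 1.0 kcal/mol or less apart; either member's reaction energy is a difference between the separate, relaxed molecules of the two sides: right-hand side less left-hand side; structures are not part of the comparison: reactants and products are those of B3LYP-D3(BJ)/def2-SVP, and so are the harmonic frequencies; free energy is meant at 298.15 K, with each molecule as an ideal gas at 1 atm; both reactions join two molecules into one; the entropy lost with the free motion of two molecules enters only the free energy, with a plus sign. In electronic energy the cyclopropyl member shows a reaction energy of -25.6 kcal/mol, the acetamido member one of -21.9 kcal/mol; the difference comes to 3.7 kcal/mol, and the lower value belongs to the cyclopropyl member. For the reaction energy in free energy the calculation returns -7.0 kcal/mol for the cyclopropyl member and -3.6 kcal/mol for the acetamido member; the difference comes to 3.4 kcal/mol, and the lower value belongs to the cyclopropyl member. The difference, the acetamido member's reaction energy less the cyclopropyl member's, is itself a reaction energy: that of a formal exchange, the acetamido member's reaction run forwards and the cyclopropyl member's run backwards. From electronic energy to free energy, +18.6 kcal/mol is the shift of the cyclopropyl member's reaction energy and +18.3 kcal/mol that of the acetamido member's; that takes the difference from +3.7 kcal/mol to +3.4 kcal/mol: a change of 0.3 kcal/mol. Within the class (178 counted pairs from 125 reactions), this change of the kind of energy shifts a reaction energy by 18.7 kcal/mol and the difference within a pair by 0.3 kcal/mol, median sizes; in eight pairs out of ten the difference changes by at most 0.7 kcal/mol; ranking is possible in electronic energy for 124 pairs: in free energy the ranking comes out the same in 109, opposite in none, too close to call in 15; this pair is part of that count. Looking ahead to the next pair of this class, take the difference as it stands in electronic energy and use that value in free energy: eight pairs out of ten stay within 0.7 kcal/mol; the lower member stays the lower in 109 of 124 pairs that can be ranked; for a single reaction energy the median shift is 18.7 kcal/mol, two times the difference's 0.3 kcal/mol or more; agreement between the two settings is counted; the accuracy of the harmonic treatment is a separate matter. This pair's own difference changes by 0.3 kcal/mol between the two settings, within the rule's 0.7 kcal/mol; and the cyclopropyl member keeps the lower reaction energy from electronic energy to free energy.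

How often such an estimate holds was counted on some computed cases of the class; for further cases it may hold less often.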